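What becomes of the barrier of this step when a second kind of calculation takes the same geometries, and what do I allow for on a next step of its kind?

Let us begin with the groups on the reacting atoms, and for that we need the drawing: `CC(C)[N:8](N)[O:1][CH:7](C)C>>CC(C)[N+:8](N)([O-:1])[CH:7](C)C`.

The class of this step gathers steps that start from one molecule, drawn from two public data sets and recomputed alike, in each of which, as here, a carbon-nitrogen bond forms and a carbon-oxygen bond breaks.

Of a structure only the changing bonds, and which of them have an atom in common, decide on membership; 10 non-hydrogen atoms is the largest member's size.

The reactant is one neutral open-chain molecule, and its reacting atoms are C7, O1 and N8. C7 is the central carbon of an isopropyl group: it bears two methyl groups and one hydrogen, and its remaining bond runs to O1. O1 carries that isopropyl group on one side and N8 on the other. N8 has no formal charge and bears, besides O1, an amino group and a second isopropyl group. Two bonds change, and C7 stands in both: C7-O1 breaks and C7-N8 forms. O1 and N8 are neighbours, so the carbon that leaves one of them arrives on the next. In the product, the new bond gives N8 four substituents, both isopropyl groups among them, and a formal positive charge. O1 is now bonded to N8 alone and bears a formal negative charge.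

On geometries from B3LYP-D3(BJ)/def2-SVP throughout: electronic energies in the gas phase, with barriers from the minimum at the reactant end of the path.

-2.5 kcal/mol: by so much this step's barrier moves from M06-2X/def2-TZVP, 76.9 kcal/mol, to ωB97M-V/def2-TZVP, 74.4 kcal/mol.

Among the 120 steps of its class computed alike the median move is -2.3 kcal/mol; between -3.1 kcal/mol and -0.2 kcal/mol lie eight of ten: this step lies inside that span.

What carries over to a next step computed alike is the barrier at M06-2X/def2-TZVP plus the class's median, with an allowance of 2.1 kcal/mol, as an estimate of the barrier at ωB97M-V/def2-TZVP: the sum lay that near in eight of ten or more of the steps counted.

This step's own barriers, 76.9 kcal/mol at M06-2X/def2-TZVP and 74.4 kcal/mol at ωB97M-V/def2-TZVP, differ by 2.5 kcal/mol; the sum with the median, 74.6 kcal/mol, is 0.2 kcal/mol off, within the allowance.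

This step is itself among the 120 steps counted.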